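`N[CH:5]=[CH2:1].C[C:4](O)([OH:3])[C:7](N)=O`

Notes to self on the vinylamine plus gem-diol amide step. On first seeing the structures, the forecaster thought of a ring of the six reacting atoms, and it reasoned that the diol carbon C4 should be ready to give up a substituent as soon as its hydroxyl hydrogen goes.

What the drawings say, for my own reference. The whole step is `N[CH:5]=[CH2:1].C[C:4](O)([OH:3])[C:7](N)=O>>C[C:4](O)=[O:3].N[C:7](=O)[CH:5](N)[CH3:1]`. The reactants are `[CH2:1]=[CH:5]N` and `C[C:4](O)([OH:3])[C:7](N)=O`; the products are `C[C:4](=[O:3])O` and `[CH3:1][CH:5](N)[C:7](N)=O`. In the reactant H3 sits on O3, and C4 carries a methyl group, two hydroxyl groups and the amide carbon C7. In the products the former H3 sits on C1 and C7 is bonded to C5. Bond by bond: C1-H3 forms, C5-C7 forms, H3-O3 breaks, C7-C4 breaks. In the drawings C4-O3 rises to a double bond, and C5-C1 drops to a single bond. The atoms C1, C5, C7, C4, O3 and H3 make up the six-membered ring at the transition state.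

Now the forecast, retold briefly. The forecaster argued that the amino group on C5 should make C1 the electron-rich end of the alkene. It reasoned that such an alkene would by nature attack a carbonyl carbon with C1 and take up a proton at C5, and that the roles here would be reversed, but it was mistaken about the proton, since the basic carbon of this enamine is C1, not C5. On that mistaken premise, the forecaster thought that the amino group would help neither the new carbon-carbon bond nor the site that accepts the hydrogen. The forecaster judged the amide carbon C7 to be a weak electrophile, since its own nitrogen was thought to donate into it. The forecaster expected a high barrier from this supposedly poor electronic pairing. For the geometry, the forecaster expected the hydrogen to sit roughly in the middle between O3 and C1, so that C1-H3 would be stretched well beyond a normal bond. It thought that C7-C4 would be substantially but not completely broken, since loss of the acetyl fragment should be the easy part. The forecaster pictured the hydrogen in the middle and the new carbon-carbon bond as only partly developed. The forecaster concluded that the transition state would be central.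

The RGD1 data set reports no path followed from this saddle point at a DFT level; it assigned the saddle point to this reaction with a trained classifier. The saddle point and the energies are the set's: electronic energies at B3LYP-D3/TZVP in the gas phase, each side as the set optimised it, each molecule on its own. Ours, at B3LYP-D3(BJ)/def2-SVP on the set's geometries, are the bond orders (Wiberg, IAO basis) and the IAO charges.

Geometry of the ring comes up next, beginning with the hydrogen. The optimised saddle point has a C1-H3 distance of 1.12 Å at the transition state. On that length, the forecast of 1.35 Å for C1-H3 is 0.23 Å longer than the calculated value. On the oxygen side of the same hydrogen the structure shows an H3-O3 distance of 1.79 Å.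

Then the carbon-carbon bond that is lost. Here the calculation finds a C7-C4 distance of 2.03 Å. The forecast of 2.05 Å for C7-C4 is 0.02 Å longer than the calculated value and counts as a hit. The other contact of C7 in the ring comes with a C5-C7 distance of 2.42 Å.

Bond orders tell how much of each change is present in this one picture. For the pair around the hydrogen: C1-H3 stands at 84% of its change in bond order, and H3-O3 stands at 88% of its change in bond order. For the pair around C7: C7-C4 stands at 53% of its change in bond order, and C5-C7 stands at 24% of its change in bond order. Comparing the two bonds of C7 directly, at the transition state, C5-C7 is less advanced than C7-C4. The two bonds that only change order come out with a bond order of 1.50 for C4-O3 at the transition state and a bond order of 1.11 for C5-C1. As a one-line summary of the four, on average the four forming and breaking bonds stand at 62% of their change in bond order, and the spread among them is expressed by a synchronicity of 0.74 at the transition state. Regarding where the saddle point sits between the two sides, the blind forecast that the transition state would be central does not hold: this is a late transition state.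

Energies to finish. The products lie at a reaction energy that comes to -19.4 kcal/mol. For the way back the data set has a reverse barrier above the separate products that comes to 55.5 kcal/mol. In the forward direction there is a barrier above the separate reactants that comes to 36.0 kcal/mol. As to its height, the blind forecast of 41.0 kcal/mol for the barrier lies 5.0 kcal/mol over the calculated value. A second calculation, at the more reliable ωB97M-V/def2-TZVP//B3LYP-D3(BJ)/def2-SVP and with each molecule at its lowest located minimum, gives this step a forward barrier of 45.9 kcal/mol and a reaction energy of -25.5 kcal/mol.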